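A: Every bond stays in place across these steps, and start and end carry the same drawing.

B: What is the step itself, then?

A: The step, each time, is a biaryl-type turn through the plane. Take compound P first: `C[C@H](O)CN1CCN(c2ccc(Nc3ncc4c[cH:7][c:5](-[c:9]5[c:3]([N:6](C)S(C)(=O)=O)ccc[cH:8]5)[n:2]4[n:4]3)cc2F)CC1`. Here C5-C9 joins a fused heteroaromatic core to a benzene ring, and N6 carries a methyl group and a methanesulfonyl group. Of the four atoms beside the axis of compound P, C7 bears a hydrogen, N2 belongs to a fused ring, C8 bears a hydrogen and C3 bears a nitrogen substituent.

B: And what goes along with the ring?

A: The motion takes a turn about C3-N6 of compound P with it.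

B: Show me the next molecule.

A: Here is compound Q: `O=S1(=O)CC[C@@H:10]([n:16]2nc[cH:13][c:12]2-[c:15]2[c:14](Oc3cc(F)c(S(=O)(=O)Nc4ncns4)cc3F)ccc(Cl)[cH:18]2)C1`. Its C12-C15 links a pyrazole ring to a chlorinated benzene ring, and C10 belongs to a cyclic sulfone. The oxygen on C14 leads on to a fluorinated benzene ring carrying a sulfonamide. Next to the axis of compound Q, C13 bears a hydrogen, N16 bears a branched alkyl carbon, C18 bears a hydrogen and C14 bears an ether oxygen.

B: Does a neighbouring bond join in here too?

A: The motion takes a turn about C10-N16 of compound Q with it.

B: And the last one?

A: Compound R: `O=[C:28]([NH:29]c1ccc2ccccc2c1)[c:25]1ccc[cH:21][c:24]1-[c:20]1[cH:19]ccc[c:26]1[C:22](O)=[O:27]`. In this biphenyl, C24-C20 joins the two benzene rings. C28 is the carbonyl carbon of an amide whose nitrogen holds a naphthyl group and H29, and C22 is the carbon of a carboxylic acid that includes O27. Next to the axis of compound R, C26 bears an acyl carbon, C19 bears a hydrogen, C25 bears an acyl carbon and C21 bears a hydrogen.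

B: Which groups turn in this one?

A: The group joined through C22-C26 of compound R turns along with it. C25-C28 of compound R turns as well on the way.

B: How do the barriers rank?

A: Follow the path before the energies. The twist of one ring against the other of compound P goes from about 50° at the start to 1° at the saddle point and to about 50° at the end. The twist of one ring against the other of compound Q moves from about 55° through 1° at the saddle point to about 60°. The angle between the two ring planes of compound R goes from about 70° at the start to 1° at the saddle point and to about 65° at the end.

B: Which atoms meet when the rings pass?

A: At the saddle point N2 of compound P faces C8 and C7 faces C3. At the saddle point N16 of compound Q faces C18 and C13 faces C14. At the saddle point C25 of compound R faces C19 and C21 faces C26.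

B: What are the distances at those meetings?

A: N4···H8 of compound P at 2.09 Å is the closest contact on its side at the saddle point. At the saddle point H10···H18 of compound Q is down to 1.77 Å. C28···H19 of compound R at 2.12 Å is the closest contact on its side at the saddle point.

B: Does the amide of compound R keep its contact with the acid?

A: The contact H29···O27 of compound R moves from 2.1 Å through 6.0 Å at the saddle point to 7.5 Å.

B: Now the energies.

A: Energies are electronic, for the gas phase, and a barrier counts from the starting minimum. Structures and energies are those of the neural network potential OrbMol v2, which imitates ωB97M-V/def2-TZVPD; each barrier comes from one starting conformer only. The calculation gives a barrier of 4.1 kcal/mol for compound P. Next comes a saddle point 12.4 kcal/mol above the start for compound Q. The last entry is a barrier of 19.4 kcal/mol for compound R.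

B: Where do the ends lie?

A: 0.4 kcal/mol parts the two ends of compound P, which count as level. The step of compound Q ends 3.0 kcal/mol above where it began. The second minimum of compound R sits 6.1 kcal/mol above the first.

B: Give me the ranking, then.

A: The barriers rise in the order compound P, compound Q, compound R. More than the nearest groups differs between them. One saddle point was located for each; other ways were not computed.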